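`COc1cccc(CC[S@@H+:4][SiH2-:9])c1>>COc1cccc(CC[S:4][SiH3:9])c1`

`CC(C)(C)CC[S@H+:4][SiH2-:9]>>CC(C)(C)CC[S:4][SiH3:9]`

The pair shown is made of two reactions of a single class: each time, from left to right as drawn, a shift of a hydrogen from sulfur to silicon in the Lewis adduct of a silylene with a single thiol molecule, the second half of the insertion into the S-H bond, computed in the gas phase.

The 3-methoxyphenyl member and the tert-butyl member differ in one group, the one at the end of a two-carbon chain. In the 3-methoxyphenyl member, that group is a benzene ring with a methoxy group at the third ring position, counted from the ring carbon that carries the chain. In the tert-butyl member, it is a quaternary carbon with three methyl groups. The left-hand side of each reaction is a charge-separated adduct: S4 is bonded to the chain, to H4 and to Si9 and carries a formal positive charge, while Si9 carries two hydrogens and a formal negative charge. The right-hand side of each reaction is a neutral molecule: S4 is bonded to the chain and to Si9, and Si9 carries three hydrogens, the former H4 among them. The Si9-H4 bond forms and the S4-H4 bond breaks. On neither side does the changed group sit on S4, Si9 or H4, or next to one of them. Two methylene carbons separate it from S4 on each side, and S4 stands between the chain and Si9.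

The four reaction energies are computed at B3LYP-D3(BJ)/def2-SVP for the gas phase; a reaction energy is, for both members, the difference between the reactant and the product, each at its lowest located minimum, left-hand side subtracted from right-hand side; neither kind of energy has structures of its own: structures and harmonic frequencies are those of B3LYP-D3(BJ)/def2-SVP; lower means more negative or less positive, and a lower member is named only where the two differ by more than 1.0 kcal/mol; in the zero-point-corrected energy each molecule's electronic energy is raised by the zero-point energy of its harmonic vibrations.

The 3-methoxyphenyl member's reaction energy in electronic energy amounts to -43.9 kcal/mol, the tert-butyl member's to -42.4 kcal/mol, so that the 3-methoxyphenyl member lies 1.5 kcal/mol lower.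

Taken in the zero-point-corrected energy, the reaction energy is -42.9 kcal/mol in the 3-methoxyphenyl member's case and -41.7 kcal/mol in the tert-butyl member's: the 3-methoxyphenyl member is lower in reaction energy by 1.2 kcal/mol.

The difference, the tert-butyl member's reaction energy less the 3-methoxyphenyl member's, is itself a reaction energy: that of a formal exchange, the tert-butyl member's reaction run forwards and the 3-methoxyphenyl member's run backwards.

The shifts from electronic energy to the zero-point-corrected energy are +1.0 kcal/mol (the 3-methoxyphenyl member) and +0.7 kcal/mol (the tert-butyl member); the difference between the two changes by 0.3 kcal/mol, from +1.5 kcal/mol to +1.2 kcal/mol.

In this class, where 123 pairs of 117 reactions are counted, the median shift of a reaction energy is 0.8 kcal/mol in size, the median change of a difference 0.1 kcal/mol; eight in ten differences change by 0.2 kcal/mol or less; of 60 pairs with a lower member in electronic energy, that member is still the lower in the zero-point-corrected energy in 54, the other one in none, and the call is too close in 6; this pair was itself counted for the class.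

For one more pair from the class, carry the difference in electronic energy over unchanged; eight times out of ten the difference in the zero-point-corrected energy lies within 0.2 kcal/mol of that; of the 60 ranked pairs the ranking survives in 54; single reaction energies are shifted at least twice as much, 0.8 kcal/mol against 0.1 kcal/mol in the median; the counts compare one setting with the other and give no verdict on the harmonic treatment.

For this pair the rule is off by 0.3 kcal/mol, a miss outside the 0.2 kcal/mol that covers eight pairs in ten; the 3-methoxyphenyl member stays the lower member, in electronic energy and in the zero-point-corrected energy.

How often such an estimate holds was counted on some computed cases of the class; for further cases it may hold less often.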